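Here is what the forecaster had in front of it, and you have it too: `N1CCC([N:2](Cc2cc(c(Br)cc2)Cl)[C@H]2C[C@@H](c3ccc(cc3)Cl)C2)CC1.N(C)C(=O)[CH2:8][Cl:6]>>CNC(=O)[CH2:8][N@+:2](Cc1ccc(Br)c(Cl)c1)(C1CCNCC1)[C@H]1C[C@@H](c2ccc(Cl)cc2)C1.[Cl-:6]`. The forecaster reasoned that two neutral molecules would have to pay for pulling a cation and a chloride anion apart. In kind, the step is an SN2 attack on an alkyl halide by a tertiary amine. Now read the drawing with me. N2 in the substrate carries a four-membered carbon ring, a piperidine ring and a substituted benzyl group. C8 is the methylene carbon of the chloroacetamide, and it bears Cl6. N2-C8 forms and C8-Cl6 breaks. In the product N2 carries four carbon groups and a positive charge, and Cl6 stands alone as chloride.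

What might help, and what might hinder? The forecaster reasoned that the amide carbonyl next to C8 would ease the attack. It also thought that the amide hydrogen could lean toward Cl6 and ease its departure. Against this, the three groups on N2 should hinder the approach to C8. The forecaster concluded that N2-C8 should stay somewhat long at the saddle point for that reason. C8-Cl6 should be stretched well beyond its normal length there. And how would all this become a barrier? The forecaster reasoned that the barrier would have two parts: an electronic cost, and a free-energy cost for joining two molecules into one ordered transition state. It argued that the flexible groups around N2 would freeze there as well.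

Now the calculation. What is the barrier? Before any energy, you need one convention: barriers start from the isolated molecules, in gas-phase free energy (298 K, 1 atm, low modes treated after Grimme), unless said otherwise. The source of both energies and geometries is OrbMol v2, which is a neural network potential. The calculation arrives at a barrier of 48.3 kcal/mol. The blind forecast of 33.0 kcal/mol for the barrier came out 15.3 kcal/mol too low. One initial conformer underlies the barrier.

What does the saddle point look like? Take the atoms N2, C8 and Cl6: the optimised structure shows an angle N2-C8-Cl6 of 158° at the transition state. And how much of each bond is present there? GFN2-xTB provided both the charges and the Wiberg bond orders. You find N2-C8 with a bond order of 0.36 at the saddle, beside C8-Cl6 with a bond order of 0.50.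

Now the distances, one bond at a time. For the bond that forms, you can read N2-C8 at 1.51 Å at the product end of the path. Beside it stands N2-C8 at 2.07 Å in the transition structure. The forecast of 2.00 Å for N2-C8 ended up 0.07 Å too short. The bond that breaks comes next. You begin with a C8-Cl6 distance of 1.79 Å at the reactant end of the path. Then comes C8-Cl6 at 2.35 Å at the transition state. The guess of 2.42 Å for C8-Cl6 turned out 0.07 Å too long. The potential was trained to match ωB97M-V in def2-TZVPD.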